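What has to happen to the bonds in `CO[C@H:3]1[CH:9]=[C:7](C(=O)N(C)C)[C:1]1=O>>CO/[CH:3]=[CH:9]/[C:7](C(=O)N(C)C)=[C:1]=O`, and what barrier does the calculation give for it?

The step drawn here, read from left to right, is an electrocyclic ring opening of a cyclobutenone to a vinylketene.

One bond has to break: C1-C3, the ring bond between the ketone carbon and the carbon that carries the methoxy group. Three other bonds change their order as drawn. C1-C7 rises to a double bond, C9-C3 rises to a double bond, and C7-C9 drops to a single bond.

Now take the reactant atom by atom. It has a four-membered ring made of C1, C3, C9 and C7. C1 is the ketone carbon of that ring, doubly bonded to its oxygen and singly bonded to C3 and to C7. C3 is a stereocentre, drawn with a defined configuration, and it bears the methoxy group and one hydrogen. C9 bears one hydrogen and is doubly bonded to C7. C7 carries no hydrogen; it bears the dimethylamide group, attached through that group's carbonyl carbon. C3 and C7 lie across the ring from each other, with no bond between them.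

In the product the ring is gone, and the reacting atoms form an open chain. C1 is now the ketene carbon, double-bonded to C7 and to its oxygen. C3 is no longer a stereocentre: it keeps the methoxy group and its hydrogen, and the methoxy group and C7 are drawn trans across the new double bond between C9 and C3.

Gas phase, electronic energies, barriers from the reactant at its lowest located minimum; the geometries come from B3LYP-D3(BJ)/def2-SVP.

This step's barrier is 22.2 kcal/mol at M06-2X/def2-TZVP and 23.5 kcal/mol at ωB97M-V/def2-TZVP: it moves by +1.3 kcal/mol. The 578 steps of its class computed alike show +0.8 kcal/mol in the median for that change, eight of ten between +0.4 kcal/mol and +1.2 kcal/mol: this step lies over the upper end of that span. A next step of this class computed alike: its barrier at M06-2X/def2-TZVP plus the class's median, give or take 0.4 kcal/mol, is what to expect at ωB97M-V/def2-TZVP: it held in eight of ten or more of these steps. This step's own sum, 23.0 kcal/mol, misses its barrier at ωB97M-V/def2-TZVP by 0.5 kcal/mol: more than the allowance.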